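`O=[c:9]1[o:1][c:8](-c2ccc(-c3cccc(C(F)(F)F)c3)o2)[n:3][s:7]1`

The reactant carries a five-membered ring that holds one oxygen, one nitrogen, one sulfur and two carbons. C9 bears the exocyclic carbonyl oxygen and is bonded to O1 and S7. C8 stands between O1 and N3 and carries a furan ring. The furan carries, at its second carbon next to oxygen, a phenyl ring, and the phenyl ring holds a trifluoromethyl group. The step as drawn runs `O=[c:9]1[o:1][c:8](-c2ccc(-c3cccc(C(F)(F)F)c3)o2)[n:3][s:7]1>>O=[C:9]=[O:1].FC(F)(F)c1cccc(-c2ccc([C:8]#[N+:3][S-:7])o2)c1`.

As drawn, from left to right, this step is a loss of carbon dioxide from a 1,3,4-oxathiazol-2-one to a nitrile sulfide. The bonds C8-O1 and S7-C9 break. C9 departs with O1 and the carbonyl oxygen as carbon dioxide, and C8, N3 and S7 stay on the furan.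

The forecaster reasoned that loss of the C8-O1 bond would build positive charge at C8. It argued that the furan should donate into that centre and lower the cost. The forecaster judged that this ring should fragment only on heating. For the overall balance, carbon dioxide was expected to supply the driving force. The forecaster reasoned that the charge-separated, high-energy nitrile sulfide would outweigh that force, and that delocalization in the reactant ring would add to the cost. Conjugation with the furan should limit the climb, so an uphill balance in electronic energy was expected.

For the numbers that now come, energies are given in electronic energy at ωB97M-V/def2-TZVP//B3LYP-D3(BJ)/def2-SVP in the gas phase, unless something else is named, and a barrier is counted from the reactant at its lowest located minimum. The calculation finds a barrier in electronic energy above the reactant at its lowest located minimum at ωB97M-V/def2-TZVP//B3LYP-D3(BJ)/def2-SVP in the gas phase that comes to 43.9 kcal/mol. The blind forecast of 33.0 kcal/mol for the barrier in electronic energy above the reactant at its lowest located minimum at ωB97M-V/def2-TZVP//B3LYP-D3(BJ)/def2-SVP in the gas phase was 10.9 kcal/mol too low.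

The zero-point term brings a barrier in electronic energy with zero-point energy above the reactant at its lowest located minimum at ωB97M-V/def2-TZVP//B3LYP-D3(BJ)/def2-SVP in the gas phase that comes to 41.7 kcal/mol. Next comes a barrier in enthalpy above the reactant at its lowest located minimum at ωB97M-V/def2-TZVP//B3LYP-D3(BJ)/def2-SVP in the gas phase that comes to 42.3 kcal/mol. The step then shows a barrier in free energy (harmonic, 1 atm) above the reactant at its lowest located minimum at ωB97M-V/def2-TZVP//B3LYP-D3(BJ)/def2-SVP in the gas phase that comes to 38.9 kcal/mol. The treatment of the low modes brings a barrier in free energy (low modes after Grimme, 1 atm) above the reactant at its lowest located minimum at ωB97M-V/def2-TZVP//B3LYP-D3(BJ)/def2-SVP in the gas phase that comes to 40.1 kcal/mol. A standard state for dissolved species fixes the reference concentration at which the free energy of each molecule is counted, here on the molar scale and not by a pressure. That convention brings a barrier in free energy (harmonic, 1 M) above the reactant at its lowest located minimum at ωB97M-V/def2-TZVP//B3LYP-D3(BJ)/def2-SVP in the gas phase that comes to 38.9 kcal/mol. With the low modes treated as well, the saddle point stands at a barrier in free energy (low modes after Grimme, 1 M) above the reactant at its lowest located minimum at ωB97M-V/def2-TZVP//B3LYP-D3(BJ)/def2-SVP in the gas phase that comes to 40.1 kcal/mol.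

The geometries now stay fixed while the method changes. Across these methods, the barrier in electronic energy above the reactant at its lowest located minimum in the gas phase, always with the saddle point and the minima on both sides as optimised at B3LYP-D3(BJ)/def2-SVP, comes to 35.4 kcal/mol at B3LYP-D3(BJ)/def2-SVP, 40.3 kcal/mol at M06-2X/6-311+G(d,p), 40.4 kcal/mol at ωB97X-D/6-311+G(d,p) and 43.9 kcal/mol at ωB97M-V/def2-TZVP. Going from B3LYP-D3(BJ)/def2-SVP to M06-2X/6-311+G(d,p)//B3LYP-D3(BJ)/def2-SVP, in electronic energy in the gas phase, raises the barrier, counted from the reactant at its lowest located minimum, by 4.9 kcal/mol. Likewise, going from B3LYP-D3(BJ)/def2-SVP to ωB97X-D/6-311+G(d,p)//B3LYP-D3(BJ)/def2-SVP, in electronic energy in the gas phase, raises the barrier, counted from the reactant at its lowest located minimum, by 5.0 kcal/mol.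

Continuum models of the medium enter last. For the first medium, going from the gas phase to a conductor-like polarizable continuum model of acetonitrile at B3LYP-D3(BJ)/def2-SVP, in electronic energy, moves the barrier, counted from the reactant at its lowest located minimum, by 0.1 kcal/mol, which counts as about the same, and going from the gas phase to the SMD (solvation model based on density) continuum model of acetonitrile at B3LYP-D3(BJ)/def2-SVP, in electronic energy, moves the barrier, counted from the reactant at its lowest located minimum, by 0.4 kcal/mol, which counts as about the same. For the second, going from the gas phase to a conductor-like polarizable continuum model of toluene at B3LYP-D3(BJ)/def2-SVP, in electronic energy, moves the barrier, counted from the reactant at its lowest located minimum, by 0.0 kcal/mol, which counts as about the same, and going from the gas phase to the SMD (solvation model based on density) continuum model of toluene at B3LYP-D3(BJ)/def2-SVP, in electronic energy, moves the barrier, counted from the reactant at its lowest located minimum, by 0.5 kcal/mol, which counts as about the same.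

The step leads to the nitrile sulfide and carbon dioxide. The path shows an 18.0 kcal/mol reaction energy in electronic energy between the minima at the two ends of the path at ωB97M-V/def2-TZVP//B3LYP-D3(BJ)/def2-SVP in the gas phase. It also shows a 7.7 kcal/mol reaction energy in electronic energy between the minima at the two ends of the path at B3LYP-D3(BJ)/def2-SVP in the gas phase. The products show a 22.1 kcal/mol reaction energy in electronic energy between the separate, relaxed molecules of the two sides at ωB97M-V/def2-TZVP//B3LYP-D3(BJ)/def2-SVP in the gas phase. The blind forecast of 8.0 kcal/mol for the reaction energy in electronic energy between the separate, relaxed molecules of the two sides at ωB97M-V/def2-TZVP//B3LYP-D3(BJ)/def2-SVP in the gas phase was 14.1 kcal/mol too low.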